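Student: Which bonds have to be made and broken in this step?

Tutor: Start from the reaction as drawn: `C/[N+:7]([CH2-:9])=[CH:2]/[C:3](C)=[O:6].N#C[C:4](C#N)=[CH2:5]>>C[N:7]1[CH2:9][CH2:5][C:4](C#N)(C#N)[C@@H:2]1[C:3](C)=[O:6]`. As drawn, from left to right, this step is a 1,3-dipolar cycloaddition of an azomethine ylide to an alkene. Two bonds have to be made, C2-C4 and C9-C5, and no bond has to break outright. The ylide on the left has N7 at its centre, with a positive formal charge and a methyl group. N7 is double-bonded to C2 and single-bonded to C9, a methylene carbon with a negative formal charge. C2 carries one hydrogen and an acetyl group, whose carbonyl carbon is C3 and whose oxygen is O6. The alkene partner has a methylene end, C5, double-bonded to C4, and C4 carries two cyano groups. On the product side both formal charges are gone, and N7 is a neutral nitrogen with three single bonds. C4-C5 drops to a single bond, and the carbon-nitrogen double bond of the ylide is a single bond as well. The product is one saturated ring of five atoms, four carbons and one nitrogen. Its atoms run N7, C9, C5, C4, C2 and back to N7. C4 now has four carbon neighbours: C2, C5 and its two cyano carbons. C2 is drawn with a defined configuration. The energies are electronic, in the gas phase; the geometries come from B3LYP-D3(BJ)/def2-SVP and stay the same at both levels; reaction energies are differences between the separate, relaxed molecules of the two sides. This step's reaction energy is -46.9 kcal/mol at B3LYP-D3(BJ)/def2-SVP and -54.1 kcal/mol at ωB97M-V/def2-TZVP, a shift of -7.2 kcal/mol. In this class, with 449 steps counted, shifts run from -8.5 kcal/mol to -5.0 kcal/mol in eight cases of ten, with a median of -6.9 kcal/mol; this step is among those counted and lies inside that span. Given a further step of the class, the class's rule gives its reaction energy at ωB97M-V/def2-TZVP as the one at B3LYP-D3(BJ)/def2-SVP less 6.9 kcal/mol, with a margin of 1.9 kcal/mol (how far the span above reaches from its median); such a margin covers the move from one level to the other and says nothing of the error left at the second. Applied to this step, the rule turns -46.9 kcal/mol into -53.8 kcal/mol (less 6.9 kcal/mol), against -54.1 kcal/mol at ωB97M-V/def2-TZVP, a gap of 0.3 kcal/mol, inside the margin.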